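Let us start with what sits on the reacting atoms of `C[C@H:7]([CH:9]=[CH2:2])[O:4][C:3](C)=[CH2:1]`. C7 carries a methyl group, the oxygen O4 and the vinyl unit made of C9 and C2. C3 carries a methyl group as well, and it is joined to O4 and to the methylene end C1. On the way to `C/[CH:7]=[CH:9]/[CH2:2][CH2:1][C:3](C)=[O:4]`, C1-C2 forms and O4-C7 breaks. C3-O4 rises to a double bond and C7-C9 rises to a double bond. C1-C3 drops to a single bond and C9-C2 drops to a single bond. At the transition state the reacting atoms form a ring of six atoms, a chair.

How high should the climb be? The forecaster reasoned that the cyclic array of the saddle point would keep the barrier moderate. It reasoned that the methyl group on C7 would stabilise partial positive character at the carbon that gives up oxygen. The methyl group on C3 was expected to support the developing carbonyl character. The forecaster thought that the step would release energy through the trade of an ether bond and an alkene for a ketone carbonyl and a carbon-carbon single bond. It expected the shift of the alkene to an internal trans position to add to that.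

Now we need a convention: what follows is electronic energy at ωB97M-V/def2-TZVP on geometries from B3LYP-D3(BJ)/def2-SVP in the gas phase wherever nothing else is named, with each barrier counted from the reactant at its lowest located minimum. For our saddle point the calculation gives a barrier in electronic energy above the reactant at its lowest located minimum at ωB97M-V/def2-TZVP//B3LYP-D3(BJ)/def2-SVP in the gas phase that comes to 30.2 kcal/mol. On the height of the climb, the blind forecast of 26.0 kcal/mol for the barrier in electronic energy above the reactant at its lowest located minimum at ωB97M-V/def2-TZVP//B3LYP-D3(BJ)/def2-SVP in the gas phase was 4.2 kcal/mol too low. The two sides of the equation are linked by a -19.7 kcal/mol reaction energy in electronic energy between the separate, relaxed molecules of the two sides at ωB97M-V/def2-TZVP//B3LYP-D3(BJ)/def2-SVP in the gas phase. The blind forecast of -21.0 kcal/mol for the reaction energy in electronic energy between the separate, relaxed molecules of the two sides at ωB97M-V/def2-TZVP//B3LYP-D3(BJ)/def2-SVP in the gas phase was 1.3 kcal/mol too low, which counts as a hit.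

Next we walk through the kinds of energy. Zero-point energy is the vibrational energy that a molecule keeps even in its lowest vibrational state. Once we include it, going from electronic energy to electronic energy with zero-point energy at B3LYP-D3(BJ)/def2-SVP in the gas phase lowers the barrier, counted from the reactant at its lowest located minimum, by 1.2 kcal/mol. One rung on, going from electronic energy to enthalpy at B3LYP-D3(BJ)/def2-SVP in the gas phase lowers the barrier, counted from the reactant at its lowest located minimum, by 1.6 kcal/mol. With the harmonic free energy we arrive at a barrier in free energy (harmonic, 1 atm) above the reactant at its lowest located minimum at ωB97M-V/def2-TZVP//B3LYP-D3(BJ)/def2-SVP in the gas phase that comes to 29.8 kcal/mol. Treating the low modes separately leaves us with a barrier in free energy (low modes after Grimme, 1 atm) above the reactant at its lowest located minimum at ωB97M-V/def2-TZVP//B3LYP-D3(BJ)/def2-SVP in the gas phase that comes to 29.5 kcal/mol. Changing the standard state, we find a barrier in free energy (low modes after Grimme, 1 M) above the reactant at its lowest located minimum at ωB97M-V/def2-TZVP//B3LYP-D3(BJ)/def2-SVP in the gas phase that comes to 29.5 kcal/mol.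

Finally, the starting point of the count. Counting from the other starting point, we have a barrier in electronic energy above the minimum at the reactant end of the path at ωB97M-V/def2-TZVP//B3LYP-D3(BJ)/def2-SVP in the gas phase that comes to 27.5 kcal/mol.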